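`C[S@+:7]([CH2-:9])[CH2:4]/[CH:1]=[CH:5]/C1CCCC1`

C5-C9 has to form and C4-S7 has to break in the step `C[S@+:7]([CH2-:9])[CH2:4]/[CH:1]=[CH:5]/C1CCCC1>>C[S:7][CH2:9][C@H:5](C1CCCC1)[CH:1]=[CH2:4]`. The step drawn here, read from left to right, is a [2,3]-sigmatropic rearrangement of an allylic sulfonium or ammonium ylide. In the reactant, S7 bears the positive formal charge and C9, attached to it, the negative one; S7 also holds a methyl group and the allylic carbon C4. The chain runs from C4 through C1 to C5, which carries the cyclopentyl ring, and C1 and C5 are joined by the double bond. Counting S7, C9, C5, C1 and C4, the reacting atoms form a ring of five atoms at the transition state. In the product, C1-C4 rises to a double bond and C5-C1 drops to a single bond. C5 has become a stereocentre holding the cyclopentyl ring, and the sulfur is neutral, with its methyl group and C9 still attached.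

Two questions are open. How high is the barrier of this step, and how far does that figure depend on the level of theory? The barrier of one saddle point can be quoted as several different numbers, all of them correct. Here, the level is ωB97M-V/def2-TZVP//B3LYP-D3(BJ)/def2-SVP in the gas phase and the energies are given in electronic energy, unless something else is named; a barrier is counted from the reactant at its lowest located minimum. The step then faces a barrier in electronic energy above the reactant at its lowest located minimum at ωB97M-V/def2-TZVP//B3LYP-D3(BJ)/def2-SVP in the gas phase that comes to 5.8 kcal/mol.

What becomes of that figure when the geometries stay as they are? On the geometries optimised at B3LYP-D3(BJ)/def2-SVP, the saddle point's and those of the minima on both sides, the barrier in electronic energy above the reactant at its lowest located minimum in the gas phase comes to 1.2 kcal/mol at B3LYP-D3(BJ)/def2-SVP, 5.2 kcal/mol at M06-2X/def2-TZVP, 2.6 kcal/mol at PBE0-D3(BJ)/def2-SVP, 4.7 kcal/mol at ωB97X-D/6-311+G(d,p) and 5.8 kcal/mol at ωB97M-V/def2-TZVP. The shifts come one by one. For the first comparison, going from B3LYP-D3(BJ)/def2-SVP to PBE0-D3(BJ)/def2-SVP//B3LYP-D3(BJ)/def2-SVP, in electronic energy in the gas phase, raises the barrier, counted from the reactant at its lowest located minimum, by 1.4 kcal/mol. Next, going from B3LYP-D3(BJ)/def2-SVP to ωB97X-D/6-311+G(d,p)//B3LYP-D3(BJ)/def2-SVP, in electronic energy in the gas phase, raises the barrier, counted from the reactant at its lowest located minimum, by 3.5 kcal/mol. Lastly, going from B3LYP-D3(BJ)/def2-SVP to M06-2X/def2-TZVP//B3LYP-D3(BJ)/def2-SVP, in electronic energy in the gas phase, raises the barrier, counted from the reactant at its lowest located minimum, by 4.0 kcal/mol.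

What remains is the energy between the two ends of the path. The step shows a reaction energy of -51.8 kcal/mol in electronic energy between the minima at the two ends of the path at B3LYP-D3(BJ)/def2-SVP in the gas phase. The calculation gives a reaction energy of -51.2 kcal/mol in electronic energy between the minima at the two ends of the path at ωB97M-V/def2-TZVP//B3LYP-D3(BJ)/def2-SVP in the gas phase.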